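`COc1ccc([C:6]2=[CH:8][C:2](=O)[C@@H:7]2F)cc1>>COc1ccc(/[C:6]([CH:8]=[C:2]=O)=[CH:7]/F)cc1`

`O=[C:2]1[CH:8]=[C:6](c2ccncc2)[C@@H:7]1F>>O=[C:2]=[CH:8]/[C:6](c1ccncc1)=[CH:7]\F`

Taken from left to right as drawn, the one reaction is an electrocyclic ring opening of a cyclobutenone to a vinylketene and so is the other.

Reading these as a chemist reads a scheme, start with the shared core: both reactions begin with the same kind of ring and end with the same kind of open chain. The left-hand side of each has a four-membered ring with a ketone and one ring double bond. In the 4-methoxyphenyl member and the 4-pyridyl member alike, the ring runs from C2 to C8, C6 and C7, then back to C2. C2 is the carbonyl carbon, and C7 carries the fluorine. On the right-hand side of each, the ring is open, and the chain runs from the carbonyl oxygen through C2, C8 and C6 to C7. In both members, C2-C7 breaks. C2-C8 rises to a double bond, and C6-C7 rises to a double bond. C8-C6 drops to a single bond. The one change between the members is the group on C6: 4-methoxyphenyl in the 4-methoxyphenyl member and 4-pyridyl in the 4-pyridyl member. On both sides of each reaction, that group is bonded directly to C6, an atom whose bonds change. The methoxy group of the one and the ring nitrogen of the other stand further off, across the six-membered ring from the bond to C6.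

Structures are not part of the comparison: reactants and products are those optimised at B3LYP-D3(BJ)/def2-SVP for both levels; both reaction energies are defined alike: the difference between the reactant and the product, each at its lowest located minimum, with the left-hand side subtracted; neither the kind of energy nor the medium changes: each number is an electronic reaction energy in the gas phase; a difference of 1.0 kcal/mol or less is too close to call; above that, the lower reaction energy is the more negative or less positive one.

At B3LYP-D3(BJ)/def2-SVP the 4-methoxyphenyl member shows a reaction energy of -0.3 kcal/mol, the 4-pyridyl member one of -3.7 kcal/mol: a difference of 3.4 kcal/mol, and the 4-pyridyl member lies lower.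

The reaction energies at B3LYP-D3(BJ)/def2-TZVP are -1.2 kcal/mol (the 4-methoxyphenyl member) and -4.8 kcal/mol (the 4-pyridyl member): the 4-pyridyl member is lower in reaction energy by 3.6 kcal/mol.

Subtracting the 4-methoxyphenyl member's reaction energy from the 4-pyridyl member's gives the energy of a formal exchange: the 4-pyridyl member's reaction forwards, the 4-methoxyphenyl member's backwards.

The 4-methoxyphenyl member's reaction energy shifts by -0.9 kcal/mol between B3LYP-D3(BJ)/def2-SVP and B3LYP-D3(BJ)/def2-TZVP; the 4-pyridyl member's shifts by -1.1 kcal/mol; the difference between the two changes by 0.2 kcal/mol, from -3.4 kcal/mol to -3.6 kcal/mol.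

Within the class (350 counted pairs from 307 reactions), a reaction energy shifts by 1.9 kcal/mol in the median, a difference by 0.7 kcal/mol (sizes only); eight in ten differences change by 1.4 kcal/mol at most; a lower member is named at B3LYP-D3(BJ)/def2-SVP in 259 pairs; at B3LYP-D3(BJ)/def2-TZVP that member stays lower in 220, gives way in none, and the call is too close in 39; this pair is part of that count.

If the pair is a new one of this class, no correction is applied: the difference at B3LYP-D3(BJ)/def2-SVP is taken over at B3LYP-D3(BJ)/def2-TZVP, and eight times out of ten that misses by 1.4 kcal/mol or less; the ranking is kept in 220 of 259 ranked pairs; one reaction energy alone shifts by 1.9 kcal/mol in the median, at least double the 0.7 kcal/mol of a difference; the 1.4 kcal/mol reflects how the differences scatter, not how accurate either level is.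

In this pair the difference changes by 0.2 kcal/mol, within the rule's 1.4 kcal/mol; the 4-pyridyl member stays the lower member, at B3LYP-D3(BJ)/def2-SVP and at B3LYP-D3(BJ)/def2-TZVP.

How often such an estimate holds was counted on some computed cases of the class; for further cases it may hold less often.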